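What happens, bond by bond, when this ketene meets this alkyne, and how high is the barrier?

Take the drawing as it stands: `C[C:1](=[O:3])[CH:9]=[C:8]=[O:10].FC(F)(F)[C:6]#[CH:5]>>C[c:1]1[o:3][c:6](C(F)(F)F)[cH:5][c:8](=[O:10])[cH:9]1`. In the ketene, C1 carries a methyl group and is double-bonded to O3. C1 is also joined to C9, which bears one hydrogen and is double-bonded to the ketene carbon C8. C8 is double-bonded in turn to O10. In the alkyne, C6 carries the trifluoromethyl group, C5 carries one hydrogen, and a triple bond joins the two. The drawing asks for two new bonds, O3-C6 and C8-C5. The chain O3, C1, C9, C8 has O3 and C8 as its ends, and C5 and C6 bridge them, so a ring closes. The ring of the drawn product has six members. O3 becomes the ring oxygen, and O10 stays outside the ring on C8.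

As drawn, from left to right, this step is a [4+2] cycloaddition of an alpha-oxoketene with an alkyne to a 4H-pyran-4-one.

Now for what could be guessed from the structures alone. The forecaster reasoned that C8 would be strongly electrophilic and that C5 would reach it easily with only a hydrogen on it. The forecaster judged that O3 would be a much weaker nucleophile. It expected the carbon-carbon bond to form first, and it expected the oxygen to swing in afterwards. The path should then run in two stages. The transition state should be central, since one bond would be partly formed and the other would have just begun. The forecaster argued that the trifluoromethyl group would mismatch the alkyne with the ketene, and it reasoned that an alkyne would need costly rehybridization. Both points should push the barrier up.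

Now follow the atoms along the path. The level is B3LYP-D3(BJ)/def2-SVP in the gas phase and the energies are given in electronic energy, unless something else is named; a barrier is counted from the complex of the two partners. Bond orders are Wiberg bond orders in the IAO basis. For the pairs O3-C6 and C8-C5, 25% into the stretch of the path in which the bonds change, the electronic energy at B3LYP-D3(BJ)/def2-SVP in the gas phase stands at 19.5 kcal/mol above the complex of the two partners; O3-C6 is 2.17 Å long (bond order 0.14), C8-C5 is 2.31 Å long (0.16).

Where does the transition state lie? The transition state lies at 34% of the stretch of the path in which the bonds change. The blind forecast that the transition state would be central does not hold: judged by how far the bond changes have come at the transition state, 22% on average (under 40% early, over 60% late), the transition state is early; the per cent of the stretch says where it lies on the way, which is another measure.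

The climb to that saddle point comes out as a 26.4 kcal/mol barrier in electronic energy above the complex of the two partners at ωB97M-V/def2-TZVP//B3LYP-D3(BJ)/def2-SVP in the gas phase, beside a 20.5 kcal/mol barrier in electronic energy above the complex of the two partners at B3LYP-D3(BJ)/def2-SVP in the gas phase. The blind forecast of 27.0 kcal/mol for the barrier in electronic energy above the complex of the two partners at B3LYP-D3(BJ)/def2-SVP in the gas phase came out 6.5 kcal/mol too high.

Turning to the two new bonds, C8-C5 reaches half of its change at 52% of the stretch of the path in which the bonds change, and O3-C6 reaches half of its change at 56% of that stretch. The blind forecast that C8-C5 would change before O3-C6 along the path stays open: the calculation does not settle it. As for the shape of the path, the forecast that the path would run in two stages does not hold: the path has a single stage.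

Back at the pairs O3-C6 and C8-C5, 73% into the stretch of the path in which the bonds change, the electronic energy at B3LYP-D3(BJ)/def2-SVP in the gas phase stands at 9.7 kcal/mol below the complex of the two partners; O3-C6 is 1.73 Å long (bond order 0.76), C8-C5 is 1.75 Å long (0.81). At 73% of that stretch the path is not yet at its end: the energy there lies 51.1 kcal/mol above the minimum at the product end of the path. The calculation finds a reaction energy in electronic energy between the minima at the two ends of the path at B3LYP-D3(BJ)/def2-SVP in the gas phase that comes to -60.8 kcal/mol.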